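Question: for the double hydrogen shift between `CCC#N` and `C=CC(N)O`, how high is the barrier, what are the lengths of the two new bonds at the saddle point, and where between the two sides does the saddle point stand?

The forecaster could see the drawn structures, the list of bonds that change, and the kind of calculation that was asked for. It could see no energy, no distance and no bond order. The labelled reaction is `CC[C:5]#[N:8].C=C[CH:4](N)[OH:9]>>C=C[C:4](N)=[O:9].CC/[CH:5]=[N:8]/[H]`. In the reactants H4 sits on C4, the carbon that also carries the amino group, the vinyl group and the hydroxyl oxygen O9, and H9 sits on O9. In the products the former H4 is bonded to C5, the former cyano carbon, and H9 to N8. So C5-H4 forms and N8-H9 forms, while H4-C4 breaks and H9-O9 breaks. C4-O9 rises to a double bond, which gives `C=C[C:4](N)=[O:9]`, and the triple bond of the cyano group is drawn double in `[H]/[N:8]=[CH:5]/CC`. The atoms C4, H4, C5, N8, H9 and O9 make up the ring of six reacting atoms at the transition state.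

On the barrier, the forecaster reasoned from related ring-shaped double hydrogen shifts out of alcohols, which it thought to be costly. It expected three things to bring the value down. The forecaster argued that the amino group on C4 would steady positive charge there as H4 leaves. It expected attraction between the two partners to help when the count is made against separate reactants. It also thought that the functional would tend to give small barriers for hydrogen shifts. Against this, the forecaster judged that the cyano group should accept H4 poorly and would have to bend.

On the geometry, the forecaster pictured H4 roughly between its two carbons but somewhat closer to C4, so that C5-H4 should still be stretched. It reasoned that N8 would become basic only once C5 has taken on H4, so that H9 should still lie closer to O9 and N8-H9 should be as stretched as C5-H4. The forecaster expected energy to be released overall, and it concluded from this and from two long forming bonds that the transition state would be early.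

The energies are electronic energies at B3LYP-D3/TZVP in the gas phase, each side as the set optimised it, each molecule on its own: the energies and the saddle point come from the RGD1 data set, which assigned the saddle point to this reaction with a trained classifier and reports no path followed from it at a DFT level. Ours are the bond orders (Wiberg, IAO basis) and the IAO charges, at B3LYP-D3(BJ)/def2-SVP on the set's geometries.

The geometry comes next, one new bond at a time. For the carbon end of the cyano group, the optimised saddle point has a C5-H4 distance of 1.33 Å at the transition state. On this length, the forecast of 1.45 Å for C5-H4 was 0.12 Å too long, which counts as a hit. The partner bond on the same hydrogen appears with an H4-C4 distance of 1.39 Å. H4 thus lies slightly closer to C5, so the guess that it would be somewhat closer to C4 does not hold. At the nitrogen end the structure shows an N8-H9 distance of 1.36 Å. The forecast of 1.45 Å for N8-H9 was 0.09 Å too long, which counts as a hit. The hydroxyl bond from which H9 comes is found with an H9-O9 distance of 1.14 Å.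

Now the energies. The calculation gives a -12.1 kcal/mol reaction energy. For the back reaction there is a reverse barrier above the separate products that comes to 41.3 kcal/mol. In the forward direction the saddle point stands for a 29.2 kcal/mol barrier above the separate reactants. Concerning that height, the blind forecast of 27.0 kcal/mol for the barrier was 2.2 kcal/mol too low.

What remains is the place of the saddle point between the two sides, which the bond orders describe. For the two bonds of H4: C5-H4 stands at 51% of its change in bond order at the transition state, and H4-C4 stands at 54% of its change in bond order. For the two bonds of H9: N8-H9 stands at 41% of its change in bond order, and H9-O9 stands at 42% of its change in bond order. Over the whole set, the four forming and breaking bonds have made 47% of their change in bond order on average. As to the look of the saddle point, the blind forecast that the transition state would be early does not hold: the transition state is central.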